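`[N-:6]=[N+:2]=[O:7].CC[C:5](C(=O)OC)=[CH2:8]`

Two bonds to make, O7-C8 and N6-C5, and the reaction to read them from: `[N-:6]=[N+:2]=[O:7].CC[C:5](C(=O)OC)=[CH2:8]>>CC[C@@:5]1(C(=O)OC)[N:6]=[N:2][O:7][CH2:8]1`.

The step drawn here, read from left to right, is a 1,3-dipolar cycloaddition of nitrous oxide to an alkene.

Nitrous oxide, `[N-:6]=[N+:2]=[O:7]`, is a chain of three atoms: N6 at one end, N2 in the middle, O7 at the other end. As drawn, N6 carries the formal negative charge, N2 carries the formal positive charge, and N2 is double-bonded to both of its neighbours. O7 carries no formal charge. The alkene, `CC[C:5](C(=O)OC)=[CH2:8]`, has its double bond between C8 and C5. C8 is a bare methylene end with two hydrogens. C5 has no hydrogen: it bears an ethyl group and a methyl ester group, the ester joined to C5 through its carbonyl carbon.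

The two ends of the chain meet the two ends of the alkene: O7 bonds to the methylene end C8, and N6 bonds to the substituted end C5. O7-C8 forms and N6-C5 forms, one new bond at each end of the chain. In the same step, O7-N2 drops to a single bond and C8-C5 drops to a single bond. N6-N2 is drawn as a double bond on both sides of the arrow. None of the bonds between these atoms breaks: each pair bonded in the reactants is still bonded in the product. At the saddle point the reacting atoms form a ring of five atoms, and the ester carbonyl group is s-cis to the reacting C8-C5 double bond.

The product, `CC[C@:5]1(C(=O)OC)[CH2:8][O:7][N:2]=[N:6]1`, has a new five-membered ring and no formal charges. C5 now bears N6, C8, the ethyl group and the ester group, and it is drawn as one configuration at that centre.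

B3LYP-D3(BJ)/def2-SVP for energies, geometries and harmonic frequencies alike, ideal gases at 298.15 K and 1 atm each; in this class two molecules meet at the saddle point, and barriers count from the separated molecules. A Gibbs free energy of activation adds to the electronic barrier the changes in zero-point energy, thermal enthalpy and, times minus the temperature, entropy. In electronic energy 23.4 kcal/mol, in free energy 35.6 kcal/mol: this reaction's correction comes to +12.2 kcal/mol. Two molecules become one unit at the saddle point, so free motion turns into vibration: the entropy term alone comes to +12.1 kcal/mol. 76 reactions counted for the class: a median correction of +12.0 kcal/mol, four in five between +11.7 kcal/mol and +12.3 kcal/mol; here it lies inside that range. What to try on a further reaction of the class: add 12.0 kcal/mol, allow a margin of 0.3 kcal/mol; at least four cases in five stayed inside that. Here: 35.4 kcal/mol by the sum, 35.6 kcal/mol by the calculation: 0.2 kcal/mol apart, inside the margin.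

How often such an estimate holds was counted on some computed cases of the class; for further cases it may hold less often.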